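Question: how far along its path does the saddle point of the step below lie, and where does that place the step among its like?

At the reactant end of the path, before any bond has started to change, the molecule is `COC[C:4](c1ccco1)=[O+:1][BH-:7](C)C`, and the product end of the path is `COC[C@@H:4](c1ccco1)[O:1][B:7](C)C`. The step drawn here, read from left to right, is a hydride shift from boron to carbon in the Lewis adduct of a borane and a carbonyl compound.

In the reactant, C4 is bound to O1 by a double bond, and O1 is bound to B7 by a single bond. O1 carries a formal positive charge and B7 a formal negative charge. B7 has four neighbours: O1, H7 and the carbons of two methyl groups. C4 has three neighbours: O1, the methylene carbon of a methoxymethyl group and a carbon of a furan ring. The furan ring holds five atoms, four carbons and one oxygen. The ring carbon bound to C4 is also bound to the ring oxygen. In the methoxymethyl group, the methylene carbon next to C4 carries the methoxy oxygen, and that oxygen carries a methyl group.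

The furan ring and the methoxymethyl group both sit on C4, the carbon that receives H7. The two methyl groups sit on B7, the atom that gives H7 up. B7 and C4 are each bound to O1, so H7 moves between two atoms that share one neighbour.

One bond forms and one breaks. H7-C4 forms, and C4 takes H7 as its fourth neighbour. B7-H7 breaks, and B7 is left with three neighbours: O1 and the two methyl carbons. C4-O1 drops to a single bond. O1 and B7 are joined by a single bond in both drawn structures, and the product carries neither formal charge. In the product, C4 bears four different groups: the former H7, O1, the methoxymethyl group and the furan ring. It is drawn as a stereocentre with one defined configuration, and O1 links it to B7 and the two methyl groups.

A bond's progress is the share made of its change in Wiberg bond order from end to end of the path; the energies, electronic, in the gas phase, at B3LYP-D3(BJ)/def2-SVP, count from the minimum at the reactant end of the path. This step's barrier is 10.4 kcal/mol and its reaction energy -39.2 kcal/mol. The saddle point has H7-C4 at 1.94 Å (bond order 0.10) and B7-H7 at 1.27 Å (bond order 0.77). 15%: so far, on the mean, the two forming and breaking bonds have come at the saddle point; over 85 steps of the class, computed alike, the median is 10%, and the middle eight tenths run from 4% to 14%: this step lies at the upper edge of that span, within a point of its end. Of these steps the half with a reaction energy of -37.5 kcal/mol or under has its saddle points at a median of 12%, the other half at 10%: 2 points apart, the more downhill half the further along, but step by step the tie is weak (a correlation of -0.16 between reaction energy and progress; short of -0.50): in this class the two halves do not part clearly; this step is of the more downhill half. Its class beside two others computed alike, in the order of their median reaction energies; each gives that median and the median of how far the bonds have come at the saddle points: this step's class, 85 steps: -37.5 kcal/mol, 10%; a hetero-Diels-Alder reaction of a heterodiene with an alkene, 153 steps: -28.7 kcal/mol, 36%; a 1,3-silyl shift of an allylsilane, 45 steps: +4.2 kcal/mol, 52%. Within 6 points of the median of this step's class: there lie eight of ten or more of its steps, and so much a next step of the class has to allow for.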